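Trust only what the drawing shows, and look at the reacting atoms one by one in `O=C1CC[N+:6](=[CH2:2])[N-:9]1.c1ccc([C:3]#[CH:8])nc1>>O=C1CC[N:6]2[CH2:2][C:3](c3ccccn3)=[CH:8][N:9]12`. The left molecule holds a five-membered ring with a carbonyl group in it and two nitrogens side by side. N9 bears the formal minus charge and is bonded to N6 and to the carbonyl carbon. N6 bears the formal plus charge, is joined in the ring to a methylene group, and holds C2 by a double bond. C2 is a methylene end and carries two hydrogens. In the right molecule a pyridine ring stands on C3, joined through the ring carbon next to the ring nitrogen, and C8 carries one hydrogen. C3-C8 is drawn as a triple bond.

On the right of the arrow C2-C3 and N9-C8 are new bonds, and they close a new ring that runs through N6. C2-N6 drops to a single bond there, and C3-C8 is drawn double. C3 keeps its pyridine ring, C8 keeps its hydrogen, and the carbonyl group stays on N9. The step drawn here, read from left to right, is a 1,3-dipolar cycloaddition of an azomethine imine to an alkyne.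

Energies and distances lie beyond the drawing, and the calculation has to supply them. First its terms. The level is B3LYP-D3(BJ)/def2-SVP in the gas phase, the energies are given in electronic energy and a barrier is counted from the complex of the two partners, unless something else is named. The bond orders are of Wiberg's kind, in the IAO basis.

Start with the gaps themselves. How far apart do C2 and C3 stand, and N9 and C8, near the start of the changing stretch? At 1% of the stretch of the path in which the bonds change, the electronic energy at B3LYP-D3(BJ)/def2-SVP in the gas phase is 8.0 kcal/mol above the complex of the two partners, with C2-C3 at 2.75 Å (bond order 0.05), N9-C8 at 2.56 Å (0.06).

A doubter next wants the place of the saddle point. Where does the transition state lie? 39% of the stretch of the path in which the bonds change lies before the transition state. Judged by how far the bond changes have come at the transition state, 27% on average (under 40% early, over 60% late), the transition state is early; the per cent of the stretch says where it lies on the way, which is another measure.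

How high does it stand? The calculation arrives at a barrier that comes to 14.3 kcal/mol in electronic energy above the complex of the two partners at B3LYP-D3(BJ)/def2-SVP in the gas phase. Right beside it comes a barrier that comes to 16.2 kcal/mol in electronic energy above the complex of the two partners at ωB97M-V/def2-TZVP//B3LYP-D3(BJ)/def2-SVP in the gas phase. The path has a single stage.

One check remains, on C2-C3 and N9-C8 themselves. What lengths and bond orders do they carry at the close of the stretch? At 100% of the stretch of the path in which the bonds change, the electronic energy at B3LYP-D3(BJ)/def2-SVP in the gas phase is 35.9 kcal/mol below the complex of the two partners, with C2-C3 at 1.55 Å (bond order 0.97), N9-C8 at 1.47 Å (1.05). The point at 100% of that stretch is not the path's end: its energy stands 18.6 kcal/mol above the minimum at the product end of the path. The step carries a reaction energy of -54.5 kcal/mol in electronic energy between the minima at the two ends of the path at B3LYP-D3(BJ)/def2-SVP in the gas phase.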